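Start with what is drawn. The diene `[CH2:2]=[CH:1]/[CH:6]=[CH:5]/SC` carries a methylthio group on C5, one end of its four-carbon chain; the other end, C2, is a plain methylene. C6 and C1 in the middle bear only hydrogen. The alkene partner `N#C/[CH:9]=[CH:8]\C#N` has a cyano group on each of its two carbons, C9 and C8, and the two groups are drawn cis.

With labels the whole step is `CS/[CH:5]=[CH:6]/[CH:1]=[CH2:2].N#C/[CH:9]=[CH:8]\C#N>>CS[C@H:5]1[CH:6]=[CH:1][CH2:2][C@H:9](C#N)[C@@H:8]1C#N`. Two new bonds are made: C2-C9 forms and C5-C8 forms. C2-C1, C6-C5 and C9-C8 each drop to a single bond, and C1-C6 rises to a double bond. The product `CS[C@H]1C=CC[C@H](C#N)[C@@H]1C#N` is a cyclohexene in which the carbon with the sulfur group stands next to a carbon with a cyano group. At the saddle point the reacting atoms form a ring of six atoms, and the approach studied here is the exo one.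

What I want to know as the person planning the reaction: how high is the barrier, and how does the number depend on the level quoted with it? A word on conventions comes before any number: unless something else is named, an energy here is an electronic energy at B3LYP-D3(BJ)/def2-SVP in the gas phase, and a barrier is counted from the separated molecules. All geometries were optimised at B3LYP-D3(BJ)/def2-SVP, and every other level is a single point on those structures.

For the geometry's own level the calculation finds a 7.6 kcal/mol barrier in electronic energy above the separated molecules at B3LYP-D3(BJ)/def2-SVP in the gas phase. The product side comes with a -44.5 kcal/mol reaction energy in electronic energy between the separate, relaxed molecules of the two sides at B3LYP-D3(BJ)/def2-SVP in the gas phase.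

What does the triple-zeta basis give with the same functional? The answer is an 11.3 kcal/mol barrier in electronic energy above the separated molecules at B3LYP-D3(BJ)/def2-TZVP//B3LYP-D3(BJ)/def2-SVP in the gas phase. Against the starting level, going from B3LYP-D3(BJ)/def2-SVP to B3LYP-D3(BJ)/def2-TZVP//B3LYP-D3(BJ)/def2-SVP, in electronic energy in the gas phase, raises the barrier, counted from the separated molecules, by 3.7 kcal/mol. The accompanying value for the whole step is a -37.4 kcal/mol reaction energy in electronic energy between the separate, relaxed molecules of the two sides at B3LYP-D3(BJ)/def2-TZVP//B3LYP-D3(BJ)/def2-SVP in the gas phase.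

And the remaining level? Here the computed result is a 14.5 kcal/mol barrier in electronic energy above the separated molecules at ωB97M-V/def2-TZVP//B3LYP-D3(BJ)/def2-SVP in the gas phase, alongside a -48.5 kcal/mol reaction energy in electronic energy between the separate, relaxed molecules of the two sides at ωB97M-V/def2-TZVP//B3LYP-D3(BJ)/def2-SVP in the gas phase. Set beside the geometry's own level, going from B3LYP-D3(BJ)/def2-SVP to ωB97M-V/def2-TZVP//B3LYP-D3(BJ)/def2-SVP, in electronic energy in the gas phase, raises the barrier, counted from the separated molecules, by 6.9 kcal/mol.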